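`FC(F)(F)[c:2]1[cH:11][cH:12][c:5]([O:3][CH2:4][CH:10]=[CH2:9])[cH:13][cH:6]1>>FC(F)(F)[C:2]1=[CH:11][C@@H:12]([CH2:9][CH:10]=[CH2:4])[C:5](=[O:3])[CH:13]=[CH:6]1`

`N#C[c:2]1[cH:11][cH:12][c:5]([O:3][CH2:4][CH:10]=[CH2:9])[cH:13][cH:6]1>>N#C[C:2]1=[CH:11][C@@H:12]([CH2:9][CH:10]=[CH2:4])[C:5](=[O:3])[CH:13]=[CH:6]1`

The pair shown is made of two reactions of a single class: from left to right as drawn, a Claisen-type [3,3]-sigmatropic rearrangement of an allyl vinyl or allyl aryl ether, sulfide or amine each time.

Notes to self. Same in the trifluoromethyl member and the cyano member: the labelled atoms and the drawn bond changes, so I write them once. Left-hand side of each: a benzene ring with O3 on C5, and O3 carries the allyl chain of C4, C10 and C9, with the double bond between C10 and C9. C2 lies across the ring from C5. Right-hand side of each: a six-membered ring ketone. C12, next to C5, is a stereocentre there and carries the allyl chain through C9. New bond: C12-C9 forms. Gone: O3-C4 breaks. C5-O3 rises to a double bond, with O3 as the ketone oxygen. C4-C10 rises to a double bond and C10-C9 drops to a single bond, leaving C4 as the free alkene end. In the ring, C12-C5 and C12-C11 drop to single bonds, while C11-C2 and C6-C13 rise to double bonds. The one change between members: the trifluoromethyl group in one, the cyano group in the other. On both sides it sits on C2, an end of C11-C2. C11 stands between C2 and C12, the ring atom of the new bond.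

Only the level changes; the reaction energies stay electronic and in the gas phase; reactants and products keep the structures optimised at B3LYP-D3(BJ)/def2-SVP, at whichever level their energy is computed; one definition serves both members: right-hand side less left-hand side, taken between the reactant and the product, each at its lowest located minimum; lower means more negative or less positive, and a lower member is named only where the two differ by more than 1.0 kcal/mol.

Taken at B3LYP/def2-SVP, the reaction energy is 12.1 kcal/mol in the trifluoromethyl member's case and 13.8 kcal/mol in the cyano member's; the two differ by 1.7 kcal/mol, with the trifluoromethyl member the lower.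

The trifluoromethyl member has a reaction energy of 11.7 kcal/mol at B3LYP-D3(BJ)/def2-SVP, the cyano member one of 13.0 kcal/mol; the two differ by 1.3 kcal/mol, with the trifluoromethyl member the lower.

The cyano member's reaction energy less the trifluoromethyl member's equals the energy of an exchange on paper, in which the cyano member's reaction runs forwards and the trifluoromethyl member's backwards.

As the level changes, the trifluoromethyl member's reaction energy shifts by -0.4 kcal/mol, the cyano member's by -0.8 kcal/mol: the difference goes from +1.7 kcal/mol to +1.3 kcal/mol, a change of 0.4 kcal/mol.

Within the class (1,479 counted pairs from 1,517 reactions), the median shift of a reaction energy is 1.5 kcal/mol in size, the median change of a difference 0.7 kcal/mol; eight in ten differences change by 1.5 kcal/mol or less; a lower member can be named at B3LYP/def2-SVP in 1,088 pairs: at B3LYP-D3(BJ)/def2-SVP the same member is lower in 931, the other in 5, and the call is too close in 152; that count includes this pair.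

Given a further pair from this class, carry the difference at B3LYP/def2-SVP over unchanged; eight times out of ten the difference at B3LYP-D3(BJ)/def2-SVP lies within 1.5 kcal/mol of that; of the 1,088 ranked pairs the ranking survives in 931; one reaction energy alone shifts by 1.5 kcal/mol in the median, at least double the 0.7 kcal/mol of a difference; the accuracy of either level is not what these counts test.

This pair: a change of 0.4 kcal/mol in the difference, within the 1.5 kcal/mol that covers eight pairs in ten; the ranking is the same both times: the trifluoromethyl member lies lower at B3LYP/def2-SVP and at B3LYP-D3(BJ)/def2-SVP.

How often such an estimate holds was counted on some computed cases of the class; for further cases it may hold less often.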